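Here is the drawing: `CC(C)C[C:3]#[CH:8].C[S:4][OH:2]>>CC(C)C[C:3](=[CH2:8])[S@@:4](C)=[O:2]`.

I read the groups off it. C3 is the inner carbon of the alkyne and carries a branched alkyl chain, joined through a methylene group. The chain runs from that methylene group to a carbon with two methyl groups. C8 is the terminal carbon and carries one hydrogen of its own. S4 carries a methyl group and O2. O2 carries H2. On the right, C3 carries the chain, S4 and the double bond to C8. C8 carries two hydrogens, one of them the former H2. S4 keeps its methyl group and stands doubly bonded to O2. O2 and S4 stay joined from left to right, and so do C3 and C8.

Now I count. Two bonds form: C8-H2 and C3-S4. One breaks: O2-H2. C8-C3 is drawn triple on the left and double on the right. S4 ends on the inner carbon, H2 on the terminal one. That gives me three drawn bonds to watch.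

The step drawn here, read from left to right, is a syn addition of a sulfenic acid to an alkyne over five centres, giving the vinyl sulfoxide.

I fix my terms now. Here the level is B3LYP-D3(BJ)/def2-SVP in the gas phase, energies are told in electronic energy and a barrier is measured from the complex of the two partners, save where something else is named. The bond orders are of Wiberg's kind, in the IAO basis.

I now follow C8-H2, C3-S4 and O2-H2 along the path. The point at 50% of the stretch of the path in which the bonds change has an electronic energy at B3LYP-D3(BJ)/def2-SVP in the gas phase of 16.1 kcal/mol above the complex of the two partners, with 1.50 Å for C8-H2 (bond order 0.31), 2.40 Å for C3-S4 (0.34), 1.11 Å for O2-H2 (0.57).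

Where does the transition state lie? The transition state comes at 52% of the stretch of the path in which the bonds change.

How high is the climb there? The calculation finds a barrier that comes to 16.2 kcal/mol in electronic energy above the complex of the two partners at B3LYP-D3(BJ)/def2-SVP in the gas phase. Beside it stands a barrier that comes to 19.6 kcal/mol in electronic energy above the complex of the two partners at ωB97M-V/def2-TZVP//B3LYP-D3(BJ)/def2-SVP in the gas phase.

How far have the bond changes come at that saddle point? Judged by how far the bond changes have come at the transition state, 41% on average (under 40% early, over 60% late), the transition state is central; the per cent of the stretch says where it lies on the way, which is another measure.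

Do O2-H2 and C8-H2 change together or one after the other? Along the path O2-H2 and C8-H2 change together.

Which of those two is further along at the transition state? O2-H2 and C8-H2 are about equally far along at the transition state.

And where does the new bond C3-S4 stand halfway through its change? C3-S4 is half changed at 54% of the stretch of the path in which the bonds change.

Now back to C8-H2, C3-S4 and O2-H2. The point at 96% of the stretch of the path in which the bonds change has an electronic energy at B3LYP-D3(BJ)/def2-SVP in the gas phase of 8.9 kcal/mol below the complex of the two partners, with 1.10 Å for C8-H2 (bond order 0.89), 2.02 Å for C3-S4 (0.75), 1.96 Å for O2-H2 (0.05).

The point at 96% of that stretch is not the path's end: its energy stands 7.5 kcal/mol above the minimum at the product end of the path. The whole step carries a reaction energy that comes to -16.4 kcal/mol in electronic energy between the minima at the two ends of the path at B3LYP-D3(BJ)/def2-SVP in the gas phase. Oxidised sulfur needs a larger basis than def2-SVP. With the geometries unchanged, a better level, ωB97M-V/def2-TZVP, gives this step a reaction energy of -23.6 kcal/mol.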